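`CC(=O)/[CH:7]=[N+:3](/C)[O-:5].COC(=O)O[CH:9]=[CH2:8]`

Student: Starting from these two molecules, what does the reaction do, bond by bond?

Tutor: Start with the bonds that have to be made, C7-C9 and O5-C8. Nothing is drawn as breaking, but two double bonds go: C7-N3 drops to a single bond, and C9-C8 drops to a single bond. Here is the reaction as drawn, with those atoms labelled: `CC(=O)/[CH:7]=[N+:3](/C)[O-:5].COC(=O)O[CH:9]=[CH2:8]>>COC(=O)O[C@H:9]1[C@H:7](C(C)=O)[N:3](C)[O:5][CH2:8]1`. The step drawn here, read from left to right, is a 1,3-dipolar cycloaddition of a nitrone to an alkene.

Let us read the left side slowly. In the nitrone, C7 carries one hydrogen and an acetyl group, and it is double-bonded to N3. N3 carries a methyl group and O5; it bears the formal plus charge, and O5 bears the formal minus charge. In the alkene, C8 is a methylene end, double-bonded to C9, and C9 carries one hydrogen and the oxygen of the methoxycarbonyloxy group.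

On the right, C7 is bonded to C9 and O5 to C8, so a ring of five atoms closes: C7, N3, O5, C8, C9. C7 keeps the acetyl group and C9 keeps the methoxycarbonyloxy group, so these two groups stand on neighbouring ring atoms. The transition state on this path is endo, with the methoxycarbonyloxy group as the reference group, and s-trans.

Now we walk the path from the reactant end, with two conventions to settle. Here the level is B3LYP-D3(BJ)/def2-SVP in the gas phase, energies are told in electronic energy and a barrier is measured from the complex of the two partners, save where something else is named. Bond orders are Wiberg bond orders in the IAO basis.

Watch the pairs C7 with C9 and O5 with C8: once 26% of the stretch of the path in which the bonds change lies behind, the electronic energy at B3LYP-D3(BJ)/def2-SVP in the gas phase has come to 12.8 kcal/mol above the complex of the two partners; C7-C9 measures 2.41 Å (bond order 0.14), O5-C8 measures 2.29 Å (0.16).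

Where does the transition state lie? The transition state comes at 51% of the stretch of the path in which the bonds change. How high does it stand? The calculation gives a barrier of 18.5 kcal/mol above the complex of the two partners, in electronic energy at B3LYP-D3(BJ)/def2-SVP in the gas phase. Next to that stands a barrier of 20.3 kcal/mol above the complex of the two partners, in electronic energy at ωB97M-V/def2-TZVP//B3LYP-D3(BJ)/def2-SVP in the gas phase.

How far have the bond changes come there? Judged by how far the bond changes have come at the transition state, 43% on average (under 40% early, over 60% late), the transition state is central; the per cent of the stretch says where it lies on the way, which is another measure. Which of the two new bonds has come further at that point? At the transition state, O5-C8 and C7-C9 are about equally far along.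

And along the whole stretch, do C7-C9 and O5-C8 change together or one after the other? Along the path O5-C8 and C7-C9 change together. O5-C8 reaches half of its change at 56% of the stretch of the path in which the bonds change, and C7-C9 reaches half of its change at 57% of that stretch. The path runs in one stage.

Return to the same atoms, C7 with C9 and O5 with C8: once 99% of the stretch of the path in which the bonds change lies behind, the electronic energy at B3LYP-D3(BJ)/def2-SVP in the gas phase has come to 10.9 kcal/mol below the complex of the two partners; C7-C9 measures 1.61 Å (bond order 0.91), O5-C8 measures 1.55 Å (0.89). Mind that the point at 99% of that stretch is not the path's end: its energy stands 8.3 kcal/mol above the minimum at the product end of the path. For the whole step, the calculation gives a reaction energy that comes to -19.2 kcal/mol between the minima at the two ends of the path, in electronic energy at B3LYP-D3(BJ)/def2-SVP in the gas phase.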